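`COC/[N:8]=[CH:5]/[CH:2]=[N+:7]=[N-:1]`

Which bonds have to be made and broken between the labelled atoms, from N8 round to N1, in `COC/[N:8]=[CH:5]/[CH:2]=[N+:7]=[N-:1]>>COC[n:8]1[cH:5][cH:2][n:7][n:1]1`?

The step drawn here, read from left to right, is a ring closure of an alpha-diazoimine to a 1,2,3-triazole.

One bond forms, N8-N1, and none breaks outright: every pair of atoms joined on the left stays joined on the right. In a Kekulé drawing of the product, N8-C5 and C2-N7 drop to single bonds and C5-C2 rises to a double bond.

What is the molecule on each side? On the left stands an open chain: the imine nitrogen N8 is double-bonded to C5, C5 is joined to C2, and C2 carries the diazo group, with N7 inside and N1 at the end of the chain. On the right stands a triazole with no formal charges, whose ring has five atoms.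

What sits at the reacting atoms? N8 carries a methoxymethyl group through its methylene carbon. C5 and C2 each carry one hydrogen. In the reactant, N7 bears a formal positive charge and N1 a formal negative charge. N1 carries neither hydrogen nor group on either side.

By reaction energy is meant the difference between the reactant and the product, each at its lowest located minimum; the geometries come from B3LYP-D3(BJ)/def2-SVP and stay the same at both levels; the energies are electronic, in the gas phase.

At B3LYP-D3(BJ)/def2-SVP this step's reaction energy is -22.1 kcal/mol; at B3LYP-D3(BJ)/def2-TZVP it is -19.8 kcal/mol; that is a shift of +2.3 kcal/mol.

Over 92 counted steps of this class, shifts run from +1.9 kcal/mol to +2.8 kcal/mol in eight cases of ten, with a median of +2.3 kcal/mol; this step is among those counted and lies inside that span.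

For a further step in this class, the estimate of the reaction energy at B3LYP-D3(BJ)/def2-TZVP is the value at B3LYP-D3(BJ)/def2-SVP plus 2.3 kcal/mol, allowing 0.5 kcal/mol, as far as that span reaches from the median; that margin is on the change of level alone.

On this step -22.1 kcal/mol plus 2.3 kcal/mol gives -19.8 kcal/mol, which is the value computed at B3LYP-D3(BJ)/def2-TZVP to the tenth.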